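Question: what happens along the path of `C1CC[S:4]CC1.C1C[CH:2]([Br:8])C1>>C1CC[S+:4]([CH:2]2CCC2)CC1.[Br-:8]`, and how high is its barrier?

S4 carries two methylene groups of its ring and has no other neighbours. C2 carries Br8 and one hydrogen, and two methylene groups of its ring stand next to it. The sulfide is a saturated ring of six atoms, five of carbon and one of sulfur. The bromide is built on a ring of four carbons. Both partners are neutral as drawn. The bond S4-C2 forms and the bond C2-Br8 breaks. On the right-hand side S4 bears three carbons and a positive charge, and Br8 stands alone as an anion.

The step drawn here, read from left to right, is a bimolecular alkylation of a sulfide by an alkyl halide to a sulfonium salt.

From the structures one would expect sulfur to attack C2 as bromide departs. The forecaster reasoned that the small ring would resist flattening at C2, and that this would raise the barrier above that of an open-chain secondary bromide. The forecaster argued that two neutral partners would separate charge on the way, and that this separation would cost energy relative to their complex. The forecaster thought that bromide, a good leaving group, would keep the barrier from being very high. The forecaster inferred its estimate of the barrier from these three considerations. The forming and the breaking bond were expected to change together, with neither clearly ahead. The transition state should be central, with partial bonds to both sulfur and bromine. The path should pass through one saddle in one smooth stage.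

Now the climb along the path. Energies are given in electronic energy at B3LYP-D3(BJ)/ma-def2-SVP (with p functions on hydrogen) in a conductor-like polarizable continuum model of acetonitrile, unless something else is named, and a barrier is counted from the complex of the two partners; the geometries were optimised in that medium too. The bond orders are of Wiberg's kind, in the IAO basis. In the calculation, with S4 and Br8 as the atoms to watch, at 23% of the stretch of the path in which the bonds change the electronic energy at B3LYP-D3(BJ)/ma-def2-SVP (with p functions on hydrogen) in a conductor-like polarizable continuum model of acetonitrile is 14.3 kcal/mol above the complex of the two partners, with S4-C2 at 2.93 Å (bond order 0.08), C2-Br8 at 2.40 Å (0.67).

Where does the transition state lie? The transition state comes at 48% of the stretch of the path in which the bonds change. The blind forecast that the transition state would be central holds: the two forming and breaking bonds have made 46% of their change in bond order at the transition state, on average: by that measure (under 40% early, over 60% late) it is central; where it lies on the way, in per cent of the stretch, is another measure.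

How high is the barrier? The calculation reports a 24.6 kcal/mol barrier in electronic energy above the complex of the two partners at ωB97M-V/def2-TZVP//B3LYP-D3(BJ)/ma-def2-SVP (with p functions on hydrogen) in a conductor-like polarizable continuum model of acetonitrile. The path's own profile has an 18.8 kcal/mol barrier in electronic energy above the complex of the two partners at B3LYP-D3(BJ)/ma-def2-SVP (with p functions on hydrogen) in a conductor-like polarizable continuum model of acetonitrile. The blind forecast of 27.0 kcal/mol for the barrier in electronic energy above the complex of the two partners at B3LYP-D3(BJ)/ma-def2-SVP (with p functions on hydrogen) in a conductor-like polarizable continuum model of acetonitrile was 8.2 kcal/mol too high.

As to the sequence of the two bonds, the blind forecast that the two bonds would change together along the path is one that the numbers lean against: the bond orders put the breaking of C2-Br8 ahead of the forming of S4-C2, though the lead is not wide enough on every measure for a firm call. The forecast that the path would run in one stage holds: along the path the bonds change in one stage.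

Back on the path with S4 and Br8 in view, at 49% of the stretch of the path in which the bonds change the electronic energy at B3LYP-D3(BJ)/ma-def2-SVP (with p functions on hydrogen) in a conductor-like polarizable continuum model of acetonitrile is 18.8 kcal/mol above the complex of the two partners, with S4-C2 at 2.63 Å (bond order 0.31), C2-Br8 at 2.68 Å (0.35).

At 49% of that stretch the path is not yet at its end: the energy there lies 29.1 kcal/mol above the minimum at the product end of the path. The step as a whole comes with a -10.3 kcal/mol reaction energy in electronic energy between the minima at the two ends of the path at B3LYP-D3(BJ)/ma-def2-SVP (with p functions on hydrogen) in a conductor-like polarizable continuum model of acetonitrile.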